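`C[C:4]#[N+:6][C-:8](c1ccc(Br)cc1)[CH:9]=[CH2:5]>>C[C:4]1=[N:6][C:8](c2ccc(Br)cc2)=[CH:9][CH2:5]1`

`CO[C-:8]([CH:9]=[CH2:5])[N+:6]#[C:4]C>>CO[C:8]1=[CH:9][CH2:5][C:4](C)=[N:6]1`

Read from left to right, both reactions drawn here are of one class: each is a 1,5-electrocyclisation of a C-vinyl nitrile ylide.

One group separates the two structures: the substituent on C8 is a para-brominated phenyl ring in the 4-bromophenyl member and a methoxy group, bonded to C8 through its oxygen, in the methoxy member. The rest of the drawing is common to both. Each reactant is an open chain that runs from C4, which carries a methyl group, through N6, C8 and C9 to the methylene end C5. C4 and N6 are joined by a triple bond, N6 bears the formal positive charge, C8 bears the formal negative charge, and C9 and C5 are joined by a double bond. The new bond is C4-C5; it links the two ends of the chain and closes a ring of five atoms. No bond breaks. C9-C5 drops to a single bond, C8-C9 rises to a double bond, and the link between C4 and N6 is a double bond in the products. The varied group stands on neither end of the new bond: C8 lies between N6 and C9, the neighbours of those two ends. Each product is neutral, with N6 as the one nitrogen of the ring and C5 as its methylene carbon.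

The level B3LYP-D3(BJ)/def2-SVP and the gas phase apply to every barrier here; one set of geometries, from B3LYP-D3(BJ)/def2-SVP, serves both kinds of energy, and the harmonic frequencies come from there too; the two barriers have the same kind of zero: the reactant at its lowest located minimum; two barriers that lie 1.0 kcal/mol or less apart count as too close to call; the free energies are for 298.15 K, each molecule taken as an ideal gas at 1 atm.

In electronic energy, the 4-bromophenyl member has a barrier of 11.4 kcal/mol and the methoxy member one of 10.1 kcal/mol: the methoxy member has the lower barrier, by 1.3 kcal/mol.

The barriers in free energy are 12.2 kcal/mol for the 4-bromophenyl member and 11.1 kcal/mol for the methoxy member; the methoxy member's is the lower by 1.1 kcal/mol.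

Between electronic energy and free energy the two barriers move by +0.8 kcal/mol (the 4-bromophenyl member) and +1.0 kcal/mol (the methoxy member); the methoxy member's barrier less the 4-bromophenyl member's makes a gap of -1.3 kcal/mol before the change and of -1.1 kcal/mol after, a move of 0.2 kcal/mol.

For the 117 pairs counted in this class, which 104 reactions make up, a gap moves by 0.4 kcal/mol in the median where a barrier moves by 0.8 kcal/mol (sizes alone), and by 1.2 kcal/mol or less in eight pairs of ten; among the 58 pairs with a called gap in electronic energy the order is the same in free energy for 43, the other way round for 1 and too close to call for 14; this pair is among those counted.

Where a further pair of the class comes in, what the gap is in electronic energy serves as the estimate in free energy, and eight of ten stay within 1.2 kcal/mol of that; a single barrier is another matter: its median move, 0.8 kcal/mol, is at least twice the gap's, 0.4 kcal/mol; how true the harmonic treatment is lies outside these numbers.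

With 0.2 kcal/mol, the move of this pair's gap lies within the allowance of 1.2 kcal/mol; the order of the two holds, with the methoxy member the lower in electronic energy as in free energy.

How often such an estimate holds was counted on some computed cases of the class; for further cases it may hold less often.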